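`[CH:5]#[N+:3][NH-:1].c1coc([C:7]#[CH:8])n1>>c1coc(-[c:7]2[cH:5][n:3][nH:1][cH:8]2)n1`

`[CH:5]#[N+:3][NH-:1].Fc1cc(F)cc([C:7]#[CH:8])c1>>Fc1cc(F)cc(-[c:7]2[cH:5][n:3][nH:1][cH:8]2)c1`

The two reactions drawn here belong to one class: read from left to right, each is a 1,3-dipolar cycloaddition of a nitrile imine to an alkyne.

The single change between the two structures is the group on C7 of the alkyne: an oxazol-2-yl ring in the oxazol-2-yl member, a 3,5-difluorophenyl ring in the 3,5-difluorophenyl member. The oxazole ring is five-membered, holds one oxygen and one nitrogen, and is joined to C7 through the carbon between those two heteroatoms. The benzene ring of the 3,5-difluorophenyl member bears two fluorine atoms, each meta to the ring carbon joined to C7. The partner in both members is the same nitrile imine, a three-atom chain C5-N3-N1 with a triple bond C5-N3, a formal positive charge on N3, a formal negative charge on N1, and one hydrogen each on C5 and N1. The alkyne is terminal: C8 carries a hydrogen, and C7-C8 is drawn as a triple bond. Two bonds form, C5-C7 and N1-C8, and no bond breaks. C5-N3 and C7-C8, drawn triple in the reactants, stand as ring bonds in the products. The varied group sits directly on a reacting atom: C7 is one end of the new C5-C7 bond. Each product is a pyrazole, a five-membered ring of C5, C7, C8, N1 and N3, with the hydrogen still on N1 and the varied group on C7.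

Both kinds of energy rest on the geometries computed at B3LYP-D3(BJ)/def2-SVP, and the harmonic frequencies are computed there too; both members' barriers are counted from the separated molecules; the numbers compared are barriers at B3LYP-D3(BJ)/def2-SVP in the gas phase; gaps of 1.0 kcal/mol or less are left uncalled; a free energy here means 298.15 K and an ideal gas at 1 atm for every molecule; from two separated molecules a barrier in free energy also counts the free motion that is lost when the two move as one at the saddle point, which the electronic energy leaves out.

The oxazol-2-yl member's barrier stands at 2.4 kcal/mol and the 3,5-difluorophenyl member's at 6.5 kcal/mol in electronic energy, a gap of 4.1 kcal/mol with the oxazol-2-yl member as the lower.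

For the oxazol-2-yl member the barrier in free energy is 14.6 kcal/mol, for the 3,5-difluorophenyl member it is 18.0 kcal/mol; between the two lies a gap of 3.4 kcal/mol, the oxazol-2-yl member being the lower.

Between electronic energy and free energy the two barriers move by +12.2 kcal/mol (the oxazol-2-yl member) and +11.5 kcal/mol (the 3,5-difluorophenyl member); the gap, the 3,5-difluorophenyl member's barrier less the oxazol-2-yl member's, goes from +4.1 kcal/mol to +3.4 kcal/mol: a move of 0.7 kcal/mol.

Across 83 counted pairs of 97 reactions in this class, the median size of a barrier's move is 11.9 kcal/mol, that of a gap's move 0.5 kcal/mol; 0.8 kcal/mol or less is the move of eight gaps in ten; where the gap is called in electronic energy, in 36 pairs, the order holds in free energy in 27, turns in none and is too close to call in 9; the class's count takes in this pair too.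

As for a further pair of this class, the gap in electronic energy carries over to free energy as it is, within 0.8 kcal/mol in eight cases of ten; against a gap's 0.5 kcal/mol, a barrier's own median move is 11.9 kcal/mol: twice as much or more; what is counted is what the change of the kind of energy does to a pair's gap, not the error of the harmonic treatment.

This pair's gap moves by 0.7 kcal/mol, within the allowance of 0.8 kcal/mol; the pair's order holds: the oxazol-2-yl member has the lower barrier in electronic energy and in free energy.

How often such an estimate holds was counted on some computed cases of the class; for further cases it may hold less often.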